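`Fc1cc(F)cc([C:5]2=[CH:9][C@@H:2]3O[C@H:1]2[CH:3]=[CH:7]3)c1>>Fc1cc(F)cc([C:5]#[CH:9])c1.o1[cH:2][cH:7][cH:3][cH:1]1`

`F[C:5]1=[CH:9][C@H:2]2O[C@@H:1]1[CH:3]=[CH:7]2>>F[C:5]#[CH:9].o1[cH:2][cH:7][cH:3][cH:1]1`

The two reactions drawn here belong to one class: read from left to right, each is a retro-Diels-Alder loss of an alkyne from a 7-oxanorbornadiene to a furan.

The single change between the two structures is the group on C5: the 3,5-difluorophenyl member carries a benzene ring with two fluorine atoms there, and the fluoro member carries one fluorine atom. Each reactant is a bicycle, a six-membered carbon ring of C1, C5, C9, C2, C7 and C3, bridged across C1 and C2 by one oxygen atom. C1 and C2 are the bridgeheads, and each bears one hydrogen. C5-C9 and C7-C3 are the double bonds of the skeleton. In both reactions two bonds break, C2-C9 and C1-C5, and no bond forms between atoms that were apart. C5-C9 rises to a triple bond. C7-C3 drops to a single bond. C2-C7 and C3-C1 each rise to a double bond. The oxygen atom stays bound to C1 and C2. The changed group sits directly on a reacting atom: C5 is one end of the breaking bond C1-C5, and the group stays attached to C5 in the alkyne. C9, the neighbour of C5, bears hydrogen in both members. One product is the same unsubstituted furan in both reactions, its ring made of the oxygen atom with C1, C3, C7 and C2. The other is a terminal alkyne of C5 and C9: an ethynylbenzene with two fluorine atoms from the 3,5-difluorophenyl member, and fluoroacetylene from the fluoro member.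

The barriers are given in electronic energy, all of them at B3LYP-D3(BJ)/def2-SVP; no structure is optimised anew in the solvent model: the geometries are the gas-phase ones; two barriers that lie 1.0 kcal/mol or less apart count as too close to call; the zero of both barriers is the reactant at its lowest located minimum.

In the gas phase one finds a barrier of 35.0 kcal/mol for the 3,5-difluorophenyl member and of 43.5 kcal/mol for the fluoro member: the two lie 8.5 kcal/mol apart, and the 3,5-difluorophenyl member has the lower barrier.

In a conductor-like polarizable continuum model of acetonitrile the calculation gives 35.9 kcal/mol for the 3,5-difluorophenyl member and 43.7 kcal/mol for the fluoro member: the 3,5-difluorophenyl member has the lower barrier, by 7.8 kcal/mol.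

From the gas phase to the conductor-like model of acetonitrile the 3,5-difluorophenyl member's barrier moves by +0.9 kcal/mol and the fluoro member's by +0.2 kcal/mol; with its sign, as the fluoro member's barrier less the 3,5-difluorophenyl member's, the gap reads +8.5 kcal/mol and then +7.8 kcal/mol: a move of 0.7 kcal/mol.

With 202 pairs of 157 reactions of this class counted, the median size of a barrier's move is 0.2 kcal/mol, that of a gap's move 0.3 kcal/mol; 0.5 kcal/mol or less is the move of eight gaps in ten; counted over the 95 pairs whose gap is called in the gas phase: the same order in the conductor-like model of acetonitrile in 90, the other order in none, too close to call in 5; the count takes in this pair too.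

If a further pair of this class is in question, the estimate of the gap in the conductor-like model of acetonitrile is the gap in the gas phase, to within 0.5 kcal/mol in eight cases of ten; a barrier by itself moves by 0.2 kcal/mol in the median, no further than a gap (0.3 kcal/mol); how true the continuum model is lies outside these numbers.

For this pair the gap's move is 0.7 kcal/mol: beyond the 0.5 kcal/mol that covers eight cases of ten; and the order stands: the lower barrier is the 3,5-difluorophenyl member's in the gas phase and in the conductor-like model of acetonitrile.

How often such an estimate holds was counted on some computed cases of the class; for further cases it may hold less often.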